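The bonds to be made in `COC(=O)C[N+:2](=[CH2:9])[O-:6].FC(F)(F)C[C:4]#[CH:1]>>COC(=O)C[N:2]1[CH2:9][CH:1]=[C:4](CC(F)(F)F)[O:6]1` are two, C9-C1 and O6-C4, and none has to be broken outright; C9-N2 drops to a single bond and C1-C4 drops to a double bond. One partner is a nitrone: N2 carries a formal positive charge, is double-bonded to the methylene carbon C9, and is single-bonded to O6, which carries the formal negative charge. The remaining substituent on N2 is a methylene group that bears a methyl ester. C9 has two hydrogens and no other substituent. The other partner is a terminal alkyne, with C1 as its hydrogen-bearing end and C4 as its internal carbon. C4 carries a methylene group, and that methylene is attached to a trifluoromethyl group. The product holds a new ring of five atoms, made up of N2, C9, C1, C4 and O6. In this ring N2 and O6 carry no formal charge. C9 now bears C1 as its new carbon neighbour, C1 keeps its hydrogen, and C4 bears the ring oxygen O6 beside its side chain.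

A card (a summary in numbers, counted over reactions of one class) of this reaction's class rests on 55 reactions that we have computed ourselves; each is, as drawn, a 1,3-dipolar cycloaddition of a nitrone to an alkyne; all of them pair a nitrone with a terminal alkyne; the card takes, of each reaction, the path that bonds the substituted carbon of the alkyne to the oxygen end of the dipole. The setting: electronic energy, ωB97M-V/def2-TZVP//B3LYP-D3(BJ)/def2-SVP, the gas phase; a barrier is measured from the separated molecules. 10.6 kcal/mol is the card's median barrier, and 8.0 kcal/mol to 12.7 kcal/mol holds eight of ten of its barriers. For a member left out, the estimate by the others' median lies 1.5 kcal/mol from its calculated barrier on the mean; it comes within two kcal/mol for 67% of the members. Left out in its turn, this reaction is given 10.6 kcal/mol. Computed, this reaction's barrier comes to 7.5 kcal/mol. Of the card's barriers eight in ten fill a range, and this one lies under its lower end. At 3.1 kcal/mol too high, the estimate's miss is larger than the card's mean error of 1.5 kcal/mol. At the saddle point, in eight of ten of the card's reactions C9-C1 measures between 2.13 Å and 2.20 Å; the card's estimate is 2.16 Å, the calculated length 2.19 Å; in eight of ten of the card's reactions O6-C4 measures between 2.07 Å and 2.24 Å; the card's estimate is 2.16 Å, the calculated length 2.17 Å.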